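What could the forecaster see, and what not? It saw the structures and the bonds that change, and it saw no number of the calculation. The reaction as drawn is `N(c1ncccc1-c1oc(Nc2cc3[c:2](OC(F)(O3)F)[cH:7][cH:9]2)nn1)Cc1ccccn1.F[C:4](F)F>>FC1(OC2=[C:2]([C@@H:7]([C:4](F)(F)F)[CH:9]C(Nc3oc(nn3)-c3c(nccc3)NCc3ccccn3)=C2)O1)F`. The step is an addition of a small carbon radical to a carbon of a six-membered aromatic ring.

What can anyone read off this drawing? In the substrate C7 is a ring carbon with one hydrogen, bonded to C2 and C9. C2 carries an oxygen of the ring that holds the two fluorines. In the product C7 carries that hydrogen and C4, the carbon of the trifluoromethyl group. C7-C4 is the one bond that forms, and none breaks. As drawn, C2-C7 turns into a single bond, and C7-C9 drops to a single bond.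

Two things have to be known: how high the barrier stands, and how long C7-C4 is at the saddle point. The forecaster reasoned that the strong new bond should make the step clearly exothermic. It concluded that the transition state should be early, with C4 distant from C7. The forecaster thought that the amino substituent should make the ring somewhat richer in electrons, which should suit an electrophilic radical. The forecaster assumed that the large substrate should attract the radical by dispersion at the transition state, and that this should lower the barrier. The forecaster inferred one value for the barrier and one for C7-C4 at the saddle from these reasons.

What do the numbers mean? First the terms: gas-phase electronic energy is meant, counted from the isolated molecules. The structures and energies were produced by OrbMol v2, a neural network potential.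

How high is the barrier? For this addition the computation finds a 4.8 kcal/mol barrier. The blind guess of 3.0 kcal/mol for the barrier was 1.8 kcal/mol too low. The barrier belongs to a single initial conformer.

And how do the two sides compare? The step comes with a reaction energy of -21.8 kcal/mol, between the separated, relaxed molecules of both sides.

What happens to the ring bonds at C7? The optimised reactant has C7-C9 measuring 1.40 Å at the path's start and C2-C7 at 1.37 Å at the reactant end of the path. The transition state shows C7-C9 of length 1.42 Å at the saddle and C2-C7 at 1.39 Å in the transition state. The product structure has C7-C9 at 1.51 Å at the path's product end and C2-C7 at 1.47 Å at the end of the path, beside a C7-C4 length of 1.54 Å at the end of the path.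

That leaves the new bond at the transition state. The structure there has C7-C4 at 2.18 Å at the saddle point. The guess of 2.32 Å for C7-C4 turned out 0.14 Å too long. The potential was built to copy ωB97M-V with def2-TZVPD. To match DFT on like steps, the energy of the separated reactants was raised by four tenths of a kcal/mol.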